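Notes to self on the addition of `CCC=[N+]=[N-]` to `C=C(C)[N+](=O)[O-]`, written so that I can follow them again later.

Start with what sits where. In `CC[CH:4]=[N+:6]=[N-:2]` the carbon C4 carries an ethyl group and one hydrogen and is joined to N6, which is joined to the end nitrogen N2. As drawn, N6 has the positive formal charge and N2 the negative one. In `C[C:7]([N+](=O)[O-])=[CH2:3]` the carbon C7 carries a methyl group and the nitro group, and C3 is a plain methylene end. The product `CC[C@@H:4]1[N:6]=[N:2][CH2:3][C@:7]1(C)[N+](=O)[O-]` is a five-membered ring. C4-C7 forms and N2-C3 forms. C7-C3 drops to a single bond and C4-N6 drops to a single bond. C7 ends up with four non-hydrogen neighbours. The whole change is `CC[CH:4]=[N+:6]=[N-:2].C[C:7]([N+](=O)[O-])=[CH2:3]>>CC[C@@H:4]1[N:6]=[N:2][CH2:3][C@:7]1(C)[N+](=O)[O-]`.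

Now the estimate from structures alone. The forecaster reasoned that the nitro group would pull electron density out of the alkene and keep the barrier down. It reasoned that the new bond to the substituted carbon should make the approach somewhat harder than the other pairing would. The forecaster thought the ethyl group would cost a little and would also feed some electron density into the three-atom partner. For the reaction energy, the forecaster argued that two pi bonds traded for two sigma bonds should release much energy. It thought that the ring, the weaker azo unit and the lost conjugation of the nitro group with the alkene would take some of that back.

Convention for everything below: the level is ωB97M-V/def2-TZVP//B3LYP-D3(BJ)/def2-SVP in the gas phase and the energies are given in electronic energy, unless something else is named; a barrier is counted from the separated molecules. For the saddle point, whose reacting atoms make a ring of five, the calculation finds an 8.7 kcal/mol barrier in electronic energy above the separated molecules at ωB97M-V/def2-TZVP//B3LYP-D3(BJ)/def2-SVP in the gas phase. On the height of that climb, the blind forecast of 12.0 kcal/mol for the barrier in electronic energy above the separated molecules at ωB97M-V/def2-TZVP//B3LYP-D3(BJ)/def2-SVP in the gas phase lies 3.3 kcal/mol over the calculated value. Across the whole step the computed result is a reaction energy in electronic energy between the separate, relaxed molecules of the two sides at ωB97M-V/def2-TZVP//B3LYP-D3(BJ)/def2-SVP in the gas phase that comes to -40.8 kcal/mol. The blind forecast of -36.0 kcal/mol for the reaction energy in electronic energy between the separate, relaxed molecules of the two sides at ωB97M-V/def2-TZVP//B3LYP-D3(BJ)/def2-SVP in the gas phase lies 4.8 kcal/mol over the calculated value.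

Next, the same saddle point quoted with other functionals: on the geometries optimised at B3LYP-D3(BJ)/def2-SVP, the saddle point's and those of the minima on both sides, the barrier in electronic energy above the separated molecules in the gas phase comes to 4.4 kcal/mol at B3LYP-D3(BJ)/def2-SVP, 3.5 kcal/mol at PBE0-D3(BJ)/def2-SVP, 7.5 kcal/mol at ωB97X-D/def2-SVP and 8.7 kcal/mol at ωB97M-V/def2-TZVP. Taken one at a time against the level of the geometry, going from B3LYP-D3(BJ)/def2-SVP to PBE0-D3(BJ)/def2-SVP//B3LYP-D3(BJ)/def2-SVP, in electronic energy in the gas phase, moves the barrier, counted from the separated molecules, by 0.9 kcal/mol, which counts as about the same. For the range-separated one, going from B3LYP-D3(BJ)/def2-SVP to ωB97X-D/def2-SVP//B3LYP-D3(BJ)/def2-SVP, in electronic energy in the gas phase, raises the barrier, counted from the separated molecules, by 3.1 kcal/mol.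

The continuum media come at the end of these notes. With acetonitrile, going from the gas phase to a conductor-like polarizable continuum model of acetonitrile at B3LYP-D3(BJ)/def2-SVP, in electronic energy, moves the barrier, counted from the separated molecules, by 0.4 kcal/mol, which counts as about the same, and going from the gas phase to the SMD (solvation model based on density) continuum model of acetonitrile at B3LYP-D3(BJ)/def2-SVP, in electronic energy, moves the barrier, counted from the separated molecules, by 0.1 kcal/mol, which counts as about the same. With toluene, going from the gas phase to a conductor-like polarizable continuum model of toluene at B3LYP-D3(BJ)/def2-SVP, in electronic energy, moves the barrier, counted from the separated molecules, by 0.2 kcal/mol, which counts as about the same, and going from the gas phase to the SMD (solvation model based on density) continuum model of toluene at B3LYP-D3(BJ)/def2-SVP, in electronic energy, moves the barrier, counted from the separated molecules, by 0.4 kcal/mol, which counts as about the same.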